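`c1ccc(-c2cccc[c:8]2[N+:5]#[C-:3])cc1>>c1ccc(-c2cccc[c:8]2[C:3]#[N:5])cc1` and `C[Si](C)(C)Oc1cccc[c:8]1[N+:5]#[C-:3]>>C[Si](C)(C)Oc1cccc[c:8]1[C:3]#[N:5]`. Read from left to right, both reactions drawn here are of one class: each is a rearrangement of an isocyanide to a nitrile.

The phenyl member and the trimethylsiloxy member share one reacting unit: a benzene ring whose carbon C8 carries an isocyano group, bonded through its nitrogen N5, with the terminal carbon C3 bonded to N5 alone. As drawn, a triple bond joins these two atoms, N5 bears a formal positive charge and C3 a formal negative charge. In each reaction one bond forms, C8-C3, and one bond breaks, C8-N5. The triple bond stays in place on both sides of the arrow, and the formal charges are gone from the product. The one group that is changed stands on the ring carbon next to C8, an atom that gains one bond and loses another. In the phenyl member this ring carbon carries a second benzene ring through a carbon-carbon single bond. In the trimethylsiloxy member it carries an oxygen atom, which is bonded in turn to a silicon atom with three methyl groups. Each product is a nitrile with the same group in the same place: C3 is now bonded to C8, and N5 is the terminal atom.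

The zero of both barriers is the reactant at its lowest located minimum; every barrier below is an electronic energy in the gas phase; each structure is the one optimised at B3LYP-D3(BJ)/def2-SVP, whatever the level of its energy; a gap is called only where it is larger than 1.0 kcal/mol. The barriers at B3LYP-D3(BJ)/def2-SVP are 42.2 kcal/mol for the phenyl member and 41.0 kcal/mol for the trimethylsiloxy member: the trimethylsiloxy member has the lower barrier, by 1.2 kcal/mol. At B3LYP-D3(BJ)/def2-TZVP one finds a barrier of 39.7 kcal/mol for the phenyl member and of 38.9 kcal/mol for the trimethylsiloxy member: 0.8 kcal/mol apart, and so too close to call. With the change of level the phenyl member's barrier moves by -2.5 kcal/mol and the trimethylsiloxy member's by -2.1 kcal/mol; the gap between the two, counted as the trimethylsiloxy member's barrier less the phenyl member's, changes from -1.2 kcal/mol to -0.8 kcal/mol, by 0.4 kcal/mol. Among 134 counted pairs that 132 reactions of the class form, a gap moves by 0.1 kcal/mol in the median where a barrier moves by 2.8 kcal/mol (sizes alone), and by 0.2 kcal/mol or less in eight pairs of ten; among the 17 pairs with a called gap at B3LYP-D3(BJ)/def2-SVP the order is the same at B3LYP-D3(BJ)/def2-TZVP for 12, the other way round for none and too close to call for 5; this pair is one of those counted. When a further pair of the class is taken up, carry the gap over from B3LYP-D3(BJ)/def2-SVP to B3LYP-D3(BJ)/def2-TZVP unchanged and allow 0.2 kcal/mol, which covers eight cases of ten; a barrier by itself moves by 2.8 kcal/mol in the median, at least twice as far as a gap (0.1 kcal/mol); these numbers leave aside how near either level comes to the truth. This pair's own move of the gap, 0.4 kcal/mol, lies beyond the 0.2 kcal/mol that covers eight cases of ten; and the order that is called at B3LYP-D3(BJ)/def2-SVP cannot be called at B3LYP-D3(BJ)/def2-TZVP.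

How often such an estimate holds was counted on some computed cases of the class; for further cases it may hold less often.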